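`C[C@@H:2]1[CH:5]=[C:6](OC(F)(F)F)[O:7]1`

O7-C2 breaks, and that opens the ring. O7-C6 rises to a double bond, C5-C2 rises to a double bond, and C6-C5 drops to a single bond. No new bond between separate atoms has to be made: the same atoms stay joined, apart from the one link that is cut, and the electrons are redrawn along the chain.

The starting material is `C[C@@H]1C=C(OC(F)(F)F)O1`. Its ring has four atoms, three carbons and one oxygen, and it holds one carbon-carbon double bond. With labels it reads `C[C@@H:2]1[CH:5]=[C:6](OC(F)(F)F)[O:7]1`. Going round the ring, C2 is bonded to C5, C5 is double-bonded to C6, C6 is bonded to O7, and O7 closes back onto C2.

Now the groups on those atoms. C2 carries a methyl group and one hydrogen, and it is the one stereocentre in the molecule. C5 carries one hydrogen and nothing else. C6 carries the trifluoromethoxy group, so this carbon has two oxygens on it: the ring oxygen O7 and the oxygen of that group.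

The whole change reads `C[C@@H:2]1[CH:5]=[C:6](OC(F)(F)F)[O:7]1>>C/[CH:2]=[CH:5]/[C:6](OC(F)(F)F)=[O:7]`. The product is `C/[CH:2]=[CH:5]/[C:6](=[O:7])OC(F)(F)F`, the trifluoromethyl ester of crotonic acid, an open chain with no ring left. The methyl group stays on C2, which is now a double-bond carbon with its hydrogen, so the stereocentre is gone. C5 keeps its hydrogen and is the other end of that double bond, drawn in the (E) form. C6 is now the carbonyl carbon of the ester, and O7 is its carbonyl oxygen, bonded to C6 alone. The trifluoromethoxy group stays on C6 and makes up the alkoxy side of the ester. No hydrogen changes its carbon.

As drawn, this reaction is a four-electron ring opening of a 2H-oxete; a card of that class is counted over 54 such reactions that we have computed ourselves, each with a path that joins its two ends; all of them are computed here along the path that forms the new stereogenic double bond in the (E) form, start from a 2H-oxete with two groups, one of them a methyl group, and have 10 to 16 non-hydrogen atoms in all. A barrier counts from the minimum at the reactant end of the path; all energies are electronic, at ωB97M-V/def2-TZVP//B3LYP-D3(BJ)/def2-SVP in the gas phase. The card's median barrier is 24.9 kcal/mol, and eight of ten of its barriers lie between 18.9 kcal/mol and 26.8 kcal/mol. The card's test on itself: each member is left out in turn and given the median of the others; the mean absolute error is 2.8 kcal/mol, and 56% of the estimates lie within two kcal/mol. For this reaction the estimate, the median of the other members, is 24.9 kcal/mol. The barrier from the calculation itself is 19.6 kcal/mol. That lies inside the span of the card's middle eight tenths. At 5.3 kcal/mol too high, the estimate's miss is larger than the card's mean error of 2.8 kcal/mol. At the saddle point, O7-C2 measures 1.96 Å to 2.07 Å in eight of ten of the card's reactions, 1.98 Å by the card's estimate and 1.96 Å in the calculation. The saddle point is central, judged by how far the bond changes have come.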